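Can you walk me through this step, `c1cc(c([c:9]c1S(=O)(Nc1ccc(cc1)OC)=O)N(C[CH:7]=[CH2:4])C(=O)COc1ccccc1)C>>c1(S(=O)(=O)Nc2ccc(OC)cc2)[c:9]2[C@H:7](CN(c2c(cc1)C)C(=O)COc1ccccc1)[CH2:4]`, and tell me what has to change?

Gladly, and we begin with the bonds. C7-C9 forms. No bond is drawn as breaking, but C4-C7, a double bond in the reactant, drops to a single bond in the product. As drawn, the step is a closure of a five-membered ring by an aryl radical at an allyl group.

Now look at the atoms involved. C9 is the ring carbon that carries the radical in the reactant. On one side it has the ring carbon that bears the sulfonamide group, and on the other the ring carbon that bears the nitrogen. The ring also carries a methyl group on the carbon next to the nitrogen-bearing one. That nitrogen carries the phenoxyacetyl group and a methylene group, and this methylene group is bonded to C7. C4 is the terminal methylene of the allyl group. In the product, C7 is a ring atom, and C4 hangs off it as a methylene end with the unpaired electron.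

Two questions about the geometry come up here. How close are C7 and C9 at the transition state? And how much of the double bond between C4 and C7 has gone there?

The reactant has C4-C7 of length 1.32 Å at the path's reactant end. The transition state has C7-C9 measuring 2.33 Å at the saddle, with C4-C7 at 1.34 Å at the transition state. In the product we find C7-C9 at 1.52 Å at the end of the path, and C4-C7 at 1.49 Å at the product end of the path.

Then the energies. How high is the barrier to this closure, and where does the step finish? For these we use the setting: gas-phase free energy (1 atm, 298 K, low modes after Grimme), with barriers counted from the path's first minimum. The neural network potential OrbMol v2 yielded structures and energies. For the closure the calculation returns a barrier that comes to 1.2 kcal/mol. The step as a whole comes out with a -31.7 kcal/mol reaction energy between the path's two minima. The barrier is that of a single initial conformer. The potential mimics ωB97M-V/def2-TZVPD.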